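`CO[B:4](OC)[CH2:5][C:1]#[CH:8].FC(F)C[CH:6]=[O:7]`

Two methoxy groups sit on B4 in `CO[B:4](OC)[CH2:5][C:1]#[CH:8]`, and the third bond of that boron runs to the methylene carbon C5, which carries the alkyne carbons C1 and C8, with one hydrogen on C8. In `FC(F)C[CH:6]=[O:7]`, the carbonyl carbon C6 bears one hydrogen and a methylene group, and that methylene group is joined to a carbon with two fluorines and one hydrogen; O7 is the carbonyl oxygen. The product is `CO[B:4](OC)[O:7][C@@H:6](CC(F)F)[CH:8]=[C:1]=[CH2:5]`. As drawn, from left to right, this step is a propargylboration of an aldehyde, in which the far end of the triple bond takes the carbonyl carbon over a ring of six.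

On the product side, C8-C6 is a new bond between the alkyne end and the carbonyl carbon. A further new bond, B4-O7, joins boron to the former carbonyl oxygen. C5-B4 is gone. O7-C6 drops to a single bond, and C6 is a stereocentre, drawn as one enantiomer, with hydrogen, O7, C8 and the fluorinated chain as its four substituents. C8-C1 drops to a double bond and C1-C5 rises to a double bond. C8, C1 and C5 make up an allene, with C5 as its methylene end and with one hydrogen and C6 on C8. B4 carries O7 beside its two methoxy groups, three oxygens in all.

Each reaction energy is taken between the separate, relaxed molecules of the two sides; both levels are run on one set of geometries, from B3LYP-D3(BJ)/def2-SVP; all energies are electronic energies in the gas phase. For this step the calculation gives a reaction energy of -47.7 kcal/mol at M06-2X/def2-TZVP and of -45.9 kcal/mol at ωB97M-V/def2-TZVP, a shift of +1.8 kcal/mol. For this class (34 counted steps), the same change of level shifts the reaction energy by +1.7 kcal/mol in the median, by +1.4 kcal/mol to +2.3 kcal/mol in eight of ten; this step, one of those counted, lies inside that span. For a further step of this class, the estimate of the reaction energy at ωB97M-V/def2-TZVP is the value at M06-2X/def2-TZVP plus 1.7 kcal/mol, with a margin of 0.6 kcal/mol, as far as that span reaches from the median; it is the shift's spread that the margin measures: how near either level comes to the true value is another matter. Applied to this step, the rule turns -47.7 kcal/mol into -46.0 kcal/mol (plus 1.7 kcal/mol); the value computed at ωB97M-V/def2-TZVP is -45.9 kcal/mol; 0.1 kcal/mol apart, inside the margin.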